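`C[C@@:9]12OC[C@@H:3]1[CH2:2]2`

Look at the methyl group and the ring oxygen on C9 in `C[C@@:9]12OC[C@@H:3]1[CH2:2]2>>C[C:9]1=[CH:2][CH2:3]CO1`. The steps of one class all share one pattern of changing bonds between the same elements; in this step a carbon-hydrogen bond forms, a carbon-carbon bond breaks, a carbon-hydrogen bond breaks and a carbon-carbon single bond becomes a double bond; the members are steps that start from one molecule, taken from two public data sets and computed anew. Membership goes by the changing bonds and by which of them share an atom, not by what else the molecule bears; the largest member has 10 non-hydrogen atoms. What is your reactant? It is a bicycle: C9, C2 and C3 make a three-membered ring of carbons, and C9, C3, a methylene carbon and the oxygen make a four-membered ring, with C9-C3 shared between the two rings. What sits on the other two reacting atoms? C2 is a methylene carbon joined to both C9 and C3, and it carries H2 and one other hydrogen. C3 carries one hydrogen and the methylene carbon that leads on to the oxygen. Which bonds change? C9-C3 breaks, which opens the shared edge of the bicycle. And where does H2 go? C2-H2 breaks and C3-H2 forms, placing H2 on the neighbouring ring carbon. C9-C2 rises to a double bond. At the saddle point the reacting atoms form a ring of four atoms. What is new in the product, `C[C:9]1=[CH:2][CH2:3]CO1`? You now have a single ring of five atoms that holds the oxygen, C2 bears one hydrogen, and C3 bears two, the former H2 among them. Geometries from B3LYP-D3(BJ)/def2-SVP; on them electronic energies in the gas phase, barriers from the minimum at the reactant end of the path. -2.4 kcal/mol: by so much this step's barrier moves from B3LYP-D3(BJ)/def2-SVP, 67.4 kcal/mol, to ωB97M-V/def2-TZVP, 65.0 kcal/mol. Its class, 309 steps computed alike, has a median of +2.7 kcal/mol for that change, with eight of ten from +0.1 kcal/mol to +5.4 kcal/mol: this step lies under the lower end of that span. For a next step of this class computed alike, add the class's median to its barrier at B3LYP-D3(BJ)/def2-SVP and allow 2.7 kcal/mol either way for the barrier at ωB97M-V/def2-TZVP: it held in eight of ten or more of these steps. With nothing added this step's barriers at B3LYP-D3(BJ)/def2-SVP and at ωB97M-V/def2-TZVP lie 2.4 kcal/mol apart; with the median added the sum reads 70.1 kcal/mol and misses by 5.1 kcal/mol: outside the allowance; for this one step adding the median widens the miss. This step is itself among the 309 steps counted.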